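On seeing `CC[C:3]#[N+:8][N-:5]C.C[C:1]#[C:6]C(F)F>>CC[c:3]1[n:8][n:5](C)[c:6](C(F)F)[c:1]1C`, the forecaster thought of a ring of five atoms closing. As drawn, from left to right, this step is a 1,3-dipolar cycloaddition of a nitrile imine to an alkyne.

What has to be known before anything can be estimated? The first need is to know who brings what. Partner A is `CC[C:3]#[N+:8][N-:5]C`, which bears C3, N5 and N8, and partner B is `C[C:1]#[C:6]C(F)F`, which bears C1 and C6. The drawing settles a good deal by itself. In partner A, N8 stands between C3 and N5 and carries the positive formal charge, while N5 carries the negative one. C3 bears the ethyl group and N5 bears a methyl group. In partner B, a triple bond joins C1 and C6, with a methyl group on C1 and the difluoromethyl group on C6. Two bonds form, C3-C1 and N5-C6. In the product, C3, N8, N5, C6 and C1 make up the ring.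

What should the barrier be? The forecaster reasoned that partner A should be a reactive dipole, and it thought the electron-withdrawing group on partner B should make the alkyne a decent partner. It expected the two substituents of the alkyne to count against that, and it reasoned that the barrier from the complex would include the loss of the weak complexation.

And what should the transition state look like? The forecaster reasoned that a strongly exothermic step should have an early transition state. It expected both forming bonds to stay long and distant from their final lengths. It expected C3-C1 to be the more developed of the two, because it thought C3 the more nucleophilic end of the dipole. It expected N5-C6 to stay the longer bond.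

Energies come next, and their terms need fixing. Energies are given in electronic energy at ωB97M-V/def2-TZVP//B3LYP-D3(BJ)/def2-SVP in the gas phase and a barrier is counted from the complex of the two partners, unless something else is named. What is at stake over the whole step? The calculation finds a reaction energy that comes to -106.3 kcal/mol between the minima at the two ends of the path, in electronic energy at ωB97M-V/def2-TZVP//B3LYP-D3(BJ)/def2-SVP in the gas phase. How high is the climb on the way there? The computed path has a barrier that comes to 10.6 kcal/mol above the complex of the two partners, in electronic energy at ωB97M-V/def2-TZVP//B3LYP-D3(BJ)/def2-SVP in the gas phase. The blind forecast of 13.0 kcal/mol for the barrier in electronic energy above the complex of the two partners at ωB97M-V/def2-TZVP//B3LYP-D3(BJ)/def2-SVP in the gas phase turned out 2.4 kcal/mol too high.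

Then the geometry, one bond at a time, starting from the carbon-carbon bond. The finished ring has C3-C1 measuring 1.43 Å at the product end of the path, and the optimised saddle point has C3-C1 measuring 2.35 Å at the transition state. The forecast of 2.25 Å for C3-C1 turned out 0.10 Å too short, which counts as a hit. What of the nitrogen-carbon bond? The finished ring has N5-C6 measuring 1.37 Å at the product end of the path, and the saddle point has N5-C6 measuring 2.42 Å at the transition state. The forecast of 2.45 Å for N5-C6 turned out 0.03 Å too long, which counts as a hit.

A distance leaves open how much bonding it stands for, so a second measure is needed. The bond orders are of Wiberg's kind, in the IAO basis and the charges are IAO charges, at B3LYP-D3(BJ)/def2-SVP. The bond order of C3-C1 at the transition state, 0.21, and that of N5-C6, 0.18, are about the same. What of the bonds already present in the partners? The transition state holds a bond order of 2.56 for C1-C6 at the transition state, a bond order of 2.09 for C3-N8 and a bond order of 1.47 for N8-N5.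

Which pair of frontier orbitals lies closer in energy? Partner A brings the HOMO of partner A at -5.7 eV at B3LYP-D3(BJ)/def2-SVP and the LUMO of partner A at -0.2 eV at B3LYP-D3(BJ)/def2-SVP. Partner B brings the HOMO of partner B at -7.8 eV at B3LYP-D3(BJ)/def2-SVP and the LUMO of partner B at 0.2 eV at B3LYP-D3(BJ)/def2-SVP. The gap from the HOMO of partner B to the LUMO of partner A at B3LYP-D3(BJ)/def2-SVP, 7.6 eV, is larger than the gap from the HOMO of partner A to the LUMO of partner B at B3LYP-D3(BJ)/def2-SVP, 5.9 eV. And does charge actually pass between the partners on the way up? Partner A has given up 0.09 e of charge at the transition state, and partner B has taken up 0.09 e of charge at the transition state.

Does the path pass through anything on the way to the ring? Along the path the bonds change in one stage. One question remains, and it needs the two forming bonds measured against their own end points. C3-C1 stands at 16% of its change in bond order at the transition state, and N5-C6 stands at 14% of its change in bond order. C3-C1 and N5-C6 are about equally far along at the transition state. On average the two forming bonds stand at 15% of their change in bond order at the transition state. The blind forecast that the transition state would be early holds: the transition state is early.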